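`C[Si](C)(C)[c:2]1c(=O)o[cH:1][cH:7][cH:8]1.[CH:5]#[CH:4]>>C[Si](C)(C)[C@:2]12C(=O)O[C@H:1]([CH:7]=[CH:8]1)[CH:4]=[CH:5]2`

`O=c1o[cH:1][cH:7][cH:8][c:2]1Cl.[CH:5]#[CH:4]>>O=C1O[C@@H:1]2[CH:7]=[CH:8][C@@:2]1(Cl)[CH:5]=[CH:4]2`

Each of the two reactions drawn here, read from left to right, is a Diels-Alder reaction of a 2-pyrone with an alkyne.

Same in both reactions, the trimethylsilyl member and the chloro member: the alkyne partner is ethyne, C5 triple-bonded to C4, and the other partner is a six-membered pyrone ring of five carbons and one oxygen. Going round the ring from that oxygen: C1, C7, C8, C2, then the carbonyl carbon, which closes back onto the oxygen. The diene is the chain C2, C8, C7, C1, drawn with double bonds at C2-C8 and C7-C1. Two bonds form, C2-C5 and C1-C4, and none breaks as drawn. C2-C8 drops to a single bond, C7-C1 drops to a single bond, C8-C7 rises to a double bond, and the triple bond C5-C4 becomes a double bond. The one change: the trimethylsilyl member has a trimethylsilyl group on C2, and the chloro member has a chlorine atom there. The varied group sits directly on a reacting atom, right beside the carbonyl carbon. Each product is a bicyclic lactone with C1 and C2 as bridgeheads, linked by three bridges: the carbonyl carbon with the ring oxygen, C8-C7, and C5-C4. The varied group stays on C2.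

For either member a barrier is the height above the separated molecules; no lower barrier is named where the two lie within 1.0 kcal/mol; no structure is optimised anew for either level: the geometries are those of B3LYP-D3(BJ)/def2-SVP; the barriers are told in electronic energy, in the gas phase.

At B3LYP/def2-SVP the barrier is 27.9 kcal/mol for the trimethylsilyl member and 25.2 kcal/mol for the chloro member, a gap of 2.7 kcal/mol with the chloro member as the lower.

The barriers at B3LYP-D3(BJ)/def2-SVP are 19.4 kcal/mol for the trimethylsilyl member and 17.9 kcal/mol for the chloro member: the chloro member has the lower one, by 1.5 kcal/mol.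

The change from B3LYP/def2-SVP to B3LYP-D3(BJ)/def2-SVP moves the trimethylsilyl member's barrier by -8.5 kcal/mol and the chloro member's by -7.3 kcal/mol; with its sign, as the chloro member's barrier less the trimethylsilyl member's, the gap reads -2.7 kcal/mol and then -1.5 kcal/mol: a move of 1.2 kcal/mol.

For the 533 pairs counted in this class, which 315 reactions make up, a gap moves by 0.9 kcal/mol in the median where a barrier moves by 9.3 kcal/mol (sizes alone), and by 2.0 kcal/mol or less in eight pairs of ten; where the gap is called at B3LYP/def2-SVP, in 329 pairs, the order holds at B3LYP-D3(BJ)/def2-SVP in 238, turns in 6 and is too close to call in 85; this pair is one of those counted.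

For a further pair of this class, take the gap at B3LYP/def2-SVP as the estimate of the gap at B3LYP-D3(BJ)/def2-SVP, usually to within 2.0 kcal/mol; a barrier by itself moves by 9.3 kcal/mol in the median, at least twice as far as a gap (0.9 kcal/mol); what is counted is how the change of level carries through a pair, not the error of either level.

Here the gap moves by 1.2 kcal/mol and so lies within the 2.0 kcal/mol that eight of ten keep; the pair's order holds: the chloro member has the lower barrier at B3LYP/def2-SVP and at B3LYP-D3(BJ)/def2-SVP.

How often such an estimate holds was counted on some computed cases of the class; for further cases it may hold less often.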